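`C1CCC(/[CH:2]=[CH:1]/[O:3][CH2:9][C:4]#[CH:6])C1`

What changes in this rearrangement when the group on C2 goes from ethoxycarbonyl to cyclopentyl?

Begin with the bonds that have to be made and broken in `C1CCC(/[CH:2]=[CH:1]/[O:3][CH2:9][C:4]#[CH:6])C1>>C1CCC([C@H:2]([CH:6]=[C:4]=[CH2:9])[CH:1]=[O:3])C1`: C2-C6 forms and O3-C9 breaks. Walk along the chain of the reactant from C2 through C1, O3, C9 and C4 to C6. C2 and C1 share a double bond, and C4 and C6 share a triple bond. In the product, C1-O3 rises to a double bond, C9-C4 rises to a double bond, C4-C6 drops to a double bond and C2-C1 drops to a single bond.

That was the cyclopentyl member, with its ring of five carbons on C2. The ethoxycarbonyl member starts from `CCOC(=O)/[CH:2]=[CH:1]/[O:3][CH2:9][C:4]#[CH:6]`, with the same chain and the carbonyl carbon of the ester group on C2. The varied group therefore sits directly on an atom that gains a bond. Nothing else differs between the two molecules.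

This leaves three questions. How high is each barrier? How far have the two bonds come at each transition state? Where does each reaction end?

Take the barrier to begin with. For the energies, the level is ωB97M-V/def2-TZVP//B3LYP-D3(BJ)/def2-SVP in the gas phase and the energies are given in electronic energy, unless something else is named; a barrier is counted from the reactant at its lowest located minimum. Going from the ethoxycarbonyl member to the cyclopentyl member lowers the barrier in electronic energy above the reactant at its lowest located minimum at ωB97M-V/def2-TZVP//B3LYP-D3(BJ)/def2-SVP in the gas phase by 3.9 kcal/mol, from 34.7 kcal/mol to 30.8 kcal/mol.

Now look at the two transition states. In each member the reacting atoms form a ring of six atoms. To follow the bonds, note that the bond orders are of Wiberg's kind, in the IAO basis, at B3LYP-D3(BJ)/def2-SVP. The bond to ask about is C2-C6, which ends on the atom carrying the varied group. Then comes O3-C9, the bond that breaks at the other side of the ring. How far has each one come in the two members? The two members are about the same in the mean share of their change in bond order that the two forming and breaking bonds have made, the share of its change in bond order that C2-C6 has made and the share of its change in bond order that O3-C9 has made, all at the transition state.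

Where on the path do these structures stand? The transition state is early in both members.

And how evenly do the two bonds change? The cyclopentyl member shows a synchronicity of 0.86 at the transition state of the cyclopentyl member, and the ethoxycarbonyl member shows a synchronicity of 0.81 at the transition state of the ethoxycarbonyl member.

Now for the far end of the path, where each member has its carbonyl group at C1 and its new bond at C2. The reaction energy in electronic energy between the separate, relaxed molecules of the two sides at ωB97M-V/def2-TZVP//B3LYP-D3(BJ)/def2-SVP in the gas phase for the ethoxycarbonyl member, -15.7 kcal/mol, is higher than that for the cyclopentyl member, -23.7 kcal/mol.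

One more view of the two barriers comes from the level of the geometries: the barrier in electronic energy above the reactant at its lowest located minimum at B3LYP-D3(BJ)/def2-SVP in the gas phase for the cyclopentyl member, 26.4 kcal/mol, is lower than that for the ethoxycarbonyl member, 30.2 kcal/mol.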